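Begin at the reactant end of the path, where no bond has started to change and you have the two partners as drawn. Here is the whole step, with labels on the reacting atoms: `CC(C)/[CH:7]=[S+:5]/[O-:8].N#Cc1cccc([C:6]#[CH:1])c1>>CC(C)[C@H:7]1[S:5][O:8][C:6](c2cccc(C#N)c2)=[CH:1]1`. The step drawn here, read from left to right, is a 1,3-dipolar cycloaddition of a sulfine (a thiocarbonyl oxide) to an alkyne.

Look at the sulfine, `CC(C)/[CH:7]=[S+:5]/[O-:8]`. What does it hold? C7 carries an isopropyl group and one hydrogen and is double-bonded to S5. S5 bears the formal positive charge, and O8, bonded to S5, bears the formal negative charge. The three atoms C7, S5 and O8 make a chain with two open ends, C7 and O8. Now the alkyne, `[CH:1]#[C:6]c1cccc(C#N)c1`. C1 is its terminal carbon and carries one hydrogen. C6 is the carbon joined to the benzene ring, and that ring carries a cyano group at the meta position.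

What has to change to reach `CC(C)[C@@H:7]1[CH:1]=[C:6](c2cccc(C#N)c2)[O:8][S:5]1`? Read it off the drawing. C7 is joined to C1 and O8 is joined to C6, so two bonds form and a ring of five atoms closes: C7, S5, O8, C6, C1. C7-S5 drops to a single bond. C1-C6 is drawn as a triple bond on the left and as a double bond on the right.

You need a common footing for the numbers ahead. Unless something else is named, an energy here is an electronic energy at B3LYP-D3(BJ)/def2-SVP in the gas phase, and a barrier is counted from the complex of the two partners. One convention for the bonds as well: by bond order is meant the Wiberg bond order in the IAO basis.

With that in hand, where on the path does the transition state lie? The transition state comes at 30% of the stretch of the path in which the bonds change. Look at C7 and C1 there, and at O8 and C6. 30% into the stretch of the path in which the bonds change, the electronic energy at B3LYP-D3(BJ)/def2-SVP in the gas phase stands at 18.4 kcal/mol above the complex of the two partners; C7-C1 is 2.07 Å long (bond order 0.42), O8-C6 is 2.50 Å long (0.18).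

How high is the climb? The calculation gives a barrier of 18.4 kcal/mol in electronic energy above the complex of the two partners at B3LYP-D3(BJ)/def2-SVP in the gas phase. Beside it stands a barrier of 26.5 kcal/mol in electronic energy above the complex of the two partners at ωB97M-V/def2-TZVP//B3LYP-D3(BJ)/def2-SVP in the gas phase.

And do the two new bonds change together or one after the other? Along the path C7-C1 changes before O8-C6.

Now go on along the path and read C7-C1 and O8-C6 once more. 99% into the stretch of the path in which the bonds change, the electronic energy at B3LYP-D3(BJ)/def2-SVP in the gas phase stands at 36.6 kcal/mol below the complex of the two partners; C7-C1 is 1.54 Å long (bond order 0.99), O8-C6 is 1.45 Å long (0.97).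

In the calculation, at 99% of that stretch the path is not yet at its end: the energy there lies 21.9 kcal/mol above the minimum at the product end of the path. The computed path has a reaction energy in electronic energy between the minima at the two ends of the path at B3LYP-D3(BJ)/def2-SVP in the gas phase that comes to -58.5 kcal/mol. The def2-SVP basis is too small for the bonds of oxidised sulfur. This step's reaction energy is better taken from ωB97M-V/def2-TZVP, which on the same geometries gives -48.5 kcal/mol.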